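Here is your reaction, and for now the structures are all you get: `C=[C:6](N)[CH2:3]/[C:8](O)=[CH:2]\C>>C=[C:6](N)[CH:2](C)[C:8](O)=[CH2:3]`. At first sight the forecaster thought of a carbon group migrating across a double bond.

What can you read off the drawing? In the reactant, C6 carries the amino group and is joined to C3. C3 is joined to C8, which carries the hydroxyl group and a double bond to C2, and C2 carries a methyl group. In the product, C6 is joined to C2. So C6-C2 forms and C3-C6 breaks, while C3-C8 rises to a double bond and C8-C2 drops to a single bond.

What barrier should such a shift have? The forecaster reasoned that the shift would have no good concerted orbital pathway. It expected the amino and hydroxyl groups to help somewhat. It pictured a partly dipolar transition state, with C6 hovering over an allylic unit stabilised by the oxygen. The forecaster expected this to bring the barrier below that of an unsubstituted carbon shift. It still judged the rearrangement to be a four-centre process of a forbidden type.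

And the geometry? The forecaster reasoned that both bonds would involve the same atom and similar partners. It expected C3-C6 to be stretched and C6-C2 to be slightly longer still, with C6 bridging both ends of the allylic unit. The forecaster reasoned that reactant and product should be similar in stability. It concluded that the transition state should be central.

Now to the calculation, and to the climb. Energies are given in electronic energy at B3LYP-D3(BJ)/def2-SVP in the gas phase, unless something else is named, and a barrier is counted from the minimum at the reactant end of the path. The climb comes out as a barrier in electronic energy above the minimum at the reactant end of the path at ωB97M-V/def2-TZVP//B3LYP-D3(BJ)/def2-SVP in the gas phase that comes to 94.3 kcal/mol. Beside it stands a barrier in electronic energy above the minimum at the reactant end of the path at M06-2X/def2-TZVP//B3LYP-D3(BJ)/def2-SVP in the gas phase that comes to 93.0 kcal/mol. And then there is a barrier in electronic energy above the minimum at the reactant end of the path at B3LYP-D3(BJ)/def2-SVP in the gas phase that comes to 89.6 kcal/mol. The blind forecast of 37.0 kcal/mol for the barrier in electronic energy above the minimum at the reactant end of the path at B3LYP-D3(BJ)/def2-SVP in the gas phase came out 52.6 kcal/mol too low.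

What about the two ends of the path? The overall step comes with a -0.5 kcal/mol reaction energy in electronic energy between the minima at the two ends of the path at B3LYP-D3(BJ)/def2-SVP in the gas phase. As for its course, the path runs in one stage, and the saddle point has a single imaginary frequency of 650i cm-1.

Take the breaking bond next. The path opens with C3-C6 measuring 1.52 Å at the reactant end of the path, and the saddle point has C3-C6 measuring 2.36 Å at the transition state. The forecast of 2.20 Å for C3-C6 came out 0.16 Å too short.

Now the forming bond. The path ends with C6-C2 measuring 1.53 Å at the product end of the path, and the saddle point has C6-C2 measuring 2.24 Å at the transition state. The forecast of 2.28 Å for C6-C2 came out 0.04 Å too long, which counts as a hit. C6-C2 at the transition state, 2.24 Å, is shorter than C3-C6, 2.36 Å. The forecast that C6-C2 would be the longer of the two does not hold. In the motion across the saddle, of the stretching of the two forming and breaking bonds in the imaginary mode, C6-C2 makes up 47%.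

Lengths are one measure, and bond orders give you another: the bond orders are of Wiberg's kind, in the IAO basis and the charges are IAO charges. The saddle point holds C6-C2 with a bond order of 0.26 at the transition state and C3-C6 with a bond order of 0.25. Within the allylic unit you find C3-C8 with a bond order of 1.31 and C8-C2 with a bond order of 1.21.

How far has each bond come? C6-C2 stands at 25% of its change in bond order, while C3-C6 stands at 76% of its change in bond order. C3-C6 is further along than C6-C2 at the transition state. Taking both bonds at once, the two forming and breaking bonds have made 50% of their change in bond order on average at the transition state. The calculation also assigns a synchronicity of 0.49 at the transition state. The blind forecast that the transition state would be central holds: the transition state is central.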